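A: Start with the bonds that form and break in this step: `[Pd:6]<-1([Br:7])(<-[P:3](C)(C)c2ccccc2)(<-[CH2:9]=[CH:2]1C(=[O:5])OC)[c:1]1c(cccc1)[NH:4]C([NH:8]c1cc(ccc1)OCC=C(C)C)=O>>[Pd:6]1(<-[P:3](c2ccccc2)(C)C)(<-[c:1]2([CH2:9][C@H:2]1C(=[O:5])OC)c([NH:4]C(=O)[NH:8]c1cc(ccc1)OCC=C(C)C)cccc2)[Br:7]`

B: As drawn, C1-C9 forms, Pd6-C9 breaks, C2-C9 drops from a double to a single bond, Pd6-C2 tightens from a dative to a single bond and Pd6-C1 loosens.

A: What kind of step is that?

B: In kind, the step is an insertion of an alkene into a bond between palladium and an aryl carbon.

A: And the figures we quote?

B: A neural network potential named OrbMol v2 produced the geometries and energies.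

A: What sits on the metal?

B: In the starting complex Pd6 bears dimethylphenylphosphine and bromide. The alkene holds Pd6 through C2 and C9, and C2 carries the methyl ester. C1 belongs to an aryl ring whose neighbouring ring carbon bears a urea, and the far ring of that urea carries an ether chain ending in an alkene.

A: Which groups stand across the metal from each other?

B: At the start C1 stands across Pd6 from Br7, at the end C2 from P3; forms with the ligands rearranged were left out.

A: Does the alkene have to turn before it inserts?

B: The alkene starts in the plane of the other ligands, so no turn from an upright form is in the barrier.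

A: Does C1 leave the metal?

B: C1 stays on Pd6 at the end in a looser hold, drawn as an arrow. Pd6, C2, C9 and C1 then form a ring.

A: How does the new bond come in?

B: C1-C9 moves from 2.68 Å at the outset to 1.99 Å at the top and to 1.53 Å at the finish. At the top C2-C9 reads 1.42 Å; it is 1.35 Å at the outset and 1.52 Å at the finish.

A: And around the metal?

B: Pd6-C1 goes from 2.02 Å at the outset to 2.12 Å at the top. Pd6-C9 moves from 2.37 Å through 2.34 Å at the top to 2.70 Å. Pd6-C2 runs from 2.14 Å at the top to 2.08 Å at the finish. Pd6-P3 runs from 2.28 Å at the outset to 2.32 Å at the top and to 2.38 Å at the finish. Pd6-Br7 stands at 2.47 Å at the top, against 2.53 Å at the outset and 2.43 Å at the finish.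

A: What do the urea hydrogens H4 and H8 do around the ester oxygen O5?

B: The distance H8···O5 is 2.1 Å at the outset, 2.1 Å at the top and 2.0 Å at the finish. The contact H4···O5 is 1.9 Å at the top, against 2.1 Å at the outset and 2.0 Å at the finish.

A: And the energies?

B: OrbMol v2 imitates ωB97M-V/def2-TZVPD; a small network trained at this level on like steps corrected the electronic energies.

A: Take the climb first.

B: Numbers mean gas-phase electronic energy, counted from the starting form, unless said otherwise. The step needs a climb of 9.5 kcal/mol in electronic energy to the saddle point and a barrier that comes to 10.4 kcal/mol in free energy (298 K, one atmosphere, low modes treated after Grimme).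

B: The barrier rests on one starting conformer.

A: What lies beyond the top?

B: The second minimum sits 8.9 kcal/mol below the first in electronic energy. That leaves 18.4 kcal/mol in electronic energy for the reverse step. The free energy of the step at 298 K comes to -7.3 kcal/mol. The thermal terms were taken from the potential without the correction.

A: And the rest of the cycle?

B: The earlier and later steps of the cycle were not computed.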